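Which bonds change in the step `COc1cccc([C@@H:2]2[N:5]=[C:1](OC)[CH2:9]2)c1>>COc1cccc(/[CH:2]=[N:5]/[C:1](OC)=[CH2:9])c1`, what sits at the reacting atoms, and how high is the barrier?

C9-C2 breaks, C9-C1 rises to a double bond, N5-C2 rises to a double bond, and C1-N5 drops to a single bond.

As drawn, from left to right, this step is a four-electron ring opening of a 1-azetine.

The reactant is a four-membered ring of C2, N5, C1 and C9, and its one double bond joins N5 to C1. C1 bears a methoxy group through oxygen, and its third neighbour is C9. C9 is a methylene carbon with two hydrogens, bonded to C1 and to C2. C2 bears one hydrogen and an aromatic ring, and that ring carries a second methoxy group meta to the point of attachment. With hydrogen, the aromatic ring, N5 and C9 as its four different neighbours, C2 is the one stereocentre of the molecule, and the drawing gives it a defined configuration. N5 bears no hydrogen and has C1 and C2 as its only neighbours. The structure carries no formal charge.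

C9-C2 is the single bond lost in this step, and its loss opens the ring. No pair of atoms that was unbonded in the reactant becomes bonded, and the other three changes lie in bonds of the ring that stay in place. The product is an open chain in the sequence C9, C1, N5, C2, with new double bonds at C9-C1 and N5-C2. C9 is now a terminal methylene carbon, and C2 is a doubly bonded carbon with no stereocentre left, its aromatic ring drawn trans to C1 across N5-C2. Both methoxy groups and the aromatic ring keep all their bonds.

In this class one molecule passes through the saddle point; level, geometries and harmonic frequencies: B3LYP-D3(BJ)/def2-SVP; an ideal gas, 298.15 K, 1 atm; barriers count from the reactant at its lowest located minimum.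

From electronic to Gibbs free energy a barrier adds three changes: zero-point energy, thermal enthalpy, and entropy times minus the temperature.

The barrier goes from 28.3 kcal/mol in electronic energy to 27.1 kcal/mol in free energy: by -1.2 kcal/mol.

Over 329 counted reactions of the class: a median of -1.6 kcal/mol, -2.4 kcal/mol to -1.1 kcal/mol for four in five; here it lies inside that range.

A margin of 0.8 kcal/mol around the electronic barrier less 1.6 kcal/mol took in at least four in five of these reactions: keep it for a further reaction.

28.3 kcal/mol less 1.6 kcal/mol leaves 26.7 kcal/mol; computed: 27.1 kcal/mol; the gap, 0.4 kcal/mol, lies inside the margin.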